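Exam question: in `N#C[C:8]#[N+:9][O-:3].FC(F)(F)[N:2]=[CH2:5]>>N#C[C:8]1=[N:9][O:3][CH2:5][N:2]1C(F)(F)F`, where between reactants and product does the transition state lie, and how high is its barrier?

As drawn, from left to right, this step is a 1,3-dipolar cycloaddition of a nitrile oxide to an imine.

Partner A is `N#C[C:8]#[N+:9][O-:3]`, which bears O3, C8 and N9, and partner B is `[CH2:5]=[N:2]C(F)(F)F`, which bears N2 and C5.

Reading the drawing, two bonds form: C8-N2 joins the carbon bearing the cyano group to the nitrogen bearing the trifluoromethyl group, and O3-C5 joins the oxygen to the methylene end of partner B. Partner A is drawn with a positive charge on N9, a negative charge on O3 and a triple bond C8-N9; the product shows that bond as a double bond. N2-C5 drops to a single bond. The product is a ring of five atoms.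

Two matters stay open from the drawing alone. Do the two new bonds reach the same length at the saddle point? And where does that saddle point lie on the path?

The saddle point shows 2.06 Å for C8-N2 and 2.25 Å for O3-C5 at the transition state. In the product the same two atom pairs are ring bonds, with C8-N2 measuring 1.42 Å at the product end of the path and O3-C5 measuring 1.44 Å.

Next comes the bonding itself. By bond order is meant the Wiberg bond order in the IAO basis, at B3LYP-D3(BJ)/def2-SVP. The bond order of C8-N2 at the transition state, 0.32, is larger than that of O3-C5, 0.24. C8-N2 has covered 31% of the way to its product bond order at the transition state, and O3-C5 has covered 25% of the way to its product bond order. Of the bonds already in place in the partners, the optimised structure holds C8-N9 with a bond order of 1.99, N2-C5 with a bond order of 1.65 and N9-O3 with a bond order of 1.43.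

Where, then, does this point lie? The saddle point is early, and the path has a single stage.

How high is it? The level is ωB97M-V/def2-TZVP//B3LYP-D3(BJ)/def2-SVP in the gas phase, the energies are given in electronic energy and a barrier is counted from the separated molecules, unless something else is named. The calculation gives a barrier of 13.1 kcal/mol in electronic energy above the separated molecules at ωB97M-V/def2-TZVP//B3LYP-D3(BJ)/def2-SVP in the gas phase.

What does it cost to bend each partner into shape, and what do the bent partners return to each other? The 22.0 kcal/mol of electronic energy to distort partner A, the 3.3 kcal/mol of electronic energy to distort partner B and the electronic interaction energy of -14.6 kcal/mol between them add up to the barrier of 10.7 kcal/mol in electronic energy above the separated molecules at B3LYP-D3(BJ)/def2-SVP in the gas phase.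

Which pairing of frontier orbitals has the narrower gap? The gap from the HOMO of partner A to the LUMO of partner B at B3LYP-D3(BJ)/def2-SVP, 6.7 eV, is larger than the gap from the HOMO of partner B to the LUMO of partner A at B3LYP-D3(BJ)/def2-SVP, 6.1 eV.

Where does the step end, once the ring is closed? Its end point comes with a reaction energy that comes to -41.5 kcal/mol in electronic energy between the separate, relaxed molecules of the two sides at ωB97M-V/def2-TZVP//B3LYP-D3(BJ)/def2-SVP in the gas phase.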